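The bonds to be made and broken are those between the labelled atoms of `COC(OC)[C-:3]([CH:1]=[CH2:8])[N+:9]#[C:4]C>>COC(OC)[C:3]1=[CH:1][CH2:8][C:4](C)=[N:9]1`. The step drawn here, read from left to right, is a 1,5-electrocyclisation of a C-vinyl nitrile ylide. One bond has to be made, C4-C8, and none has to be broken. The reactant, `[CH2:8]=[CH:1][C-:3]([N+:9]#[C:4]C)C(OC)OC`, is an open chain built around C3. As drawn, C3 bears a formal negative charge and three substituents: a dimethoxymethyl group, a vinyl group made up of C1 and C8, and N9, which bears a formal positive charge. N9 is joined to C4 by a triple bond, and C4 carries a methyl group. C1 carries one hydrogen, and C8, the end of the vinyl group, carries two. The chain of reacting atoms runs C8, C1, C3, N9, C4, and its two ends are the atoms of the new bond. C4-C8 forms between these ends. The double bond C1-C8 drops to a single bond. C3-C1, a single bond in the reactant, rises to a double bond. C4-N9 is drawn as a triple bond in the reactant and as a double bond in the product. No bond within the dimethoxymethyl group or the methyl group changes. The product, `COC(OC)[C:3]1=[CH:1][CH2:8][C:4](C)=[N:9]1`, is a five-membered ring containing one nitrogen, and it carries no formal charges. C8 is now a ring methylene group, and the dimethoxymethyl and methyl groups stand on the ring at C3 and C4. Geometries from B3LYP-D3(BJ)/def2-SVP; on them electronic energies in the gas phase, barriers from the reactant at its lowest located minimum. This step's barrier reads 11.7 kcal/mol at M06-2X/def2-TZVP and 9.1 kcal/mol at ωB97M-V/def2-TZVP, a move by -2.6 kcal/mol. That move has a median of -2.8 kcal/mol in its class (66 steps computed alike) and runs from -3.2 kcal/mol to -2.6 kcal/mol in eight of ten: this step lies at the upper edge of that span. Add the class's median to a barrier at M06-2X/def2-TZVP: in eight of ten or more of these steps the sum lay within 0.4 kcal/mol of the barrier at ωB97M-V/def2-TZVP; on a next step of the class allow for as much. On this step itself 11.7 kcal/mol with the median added gives 8.9 kcal/mol, 0.2 kcal/mol from the 9.1 kcal/mol at ωB97M-V/def2-TZVP: within that allowance; without the median added the miss is 2.6 kcal/mol; this step is itself among the 66 steps counted.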